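The reaction as drawn is `C/[N+:10]([CH2-:3])=[CH:1]/[C:6](C)=[O:5].COC(=O)OC[C:7]#[CH:9]>>COC(=O)OC[C:7]1=[CH:9][CH2:3][N:10](C)[C@@H:1]1[C:6](C)=[O:5]`. The ylide `C/[N+:10]([CH2-:3])=[CH:1]/[C:6](C)=[O:5]` carries an acetyl group on C1, a methyl group on N10 and a bare methylene end at C3. N10 bears a formal positive charge and C3 a formal negative one, and N10 is drawn doubly bonded to C1. The alkyne `COC(=O)OC[C:7]#[CH:9]` is terminal: C9 bears a hydrogen, and C7 bears a methylene group that holds the methoxycarbonyloxy group. Two bonds form, C1-C7 and C3-C9, and a ring closes through N10. In the product `COC(=O)OC[C:7]1=[CH:9][CH2:3][N:10](C)[C@@H:1]1[C:6](C)=[O:5]`, C7 and C9 stay joined by a double bond, C1-N10 has dropped to a single bond, C1 keeps its acetyl group, and N10 is a neutral ring nitrogen that keeps its methyl group.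

The second member keeps the same ylide and the same labels. Its alkyne, `[CH:9]#[C:7]Cc1ccoc1`, has a 3-furyl group on that methylene in place of the methoxycarbonyloxy group. The change therefore sits on the carbon next to C7, one bond away from an atom that takes a new bond.

From the structures, the forecaster reasoned that the ylide would be the electron-rich partner and the alkyne the acceptor. Whatever lowered the empty orbital of the alkyne should then lower the barrier. The forecaster argued that the methoxycarbonyloxy group would withdraw electron density through the single methylene carbon. The forecaster pictured the 3-furyl group as a weak donor that would leave the alkyne close to a plain propargyl case. The oxygens of the methoxycarbonyloxy group should also be able to stabilize the polarized transition state electrostatically. The forecaster expected the methoxycarbonyloxy member to have the lower barrier and guessed the size of the gap.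

Unless the sentence names something else, read every energy as electronic energy at ωB97M-V/def2-TZVP on geometries from B3LYP-D3(BJ)/def2-SVP in the gas phase and every barrier as measured from the separated molecules. The blind forecast that the methoxycarbonyloxy member would have the lower barrier holds: the barrier in electronic energy above the separated molecules at ωB97M-V/def2-TZVP//B3LYP-D3(BJ)/def2-SVP in the gas phase for the methoxycarbonyloxy member, 3.3 kcal/mol, is lower than that for the 3-furyl member, 4.6 kcal/mol. On the size of the gap, the blind forecast of 1.5 kcal/mol for the gap by which the methoxycarbonyloxy member would lie below the other, both barriers taken in electronic energy above the separated molecules at ωB97M-V/def2-TZVP//B3LYP-D3(BJ)/def2-SVP in the gas phase, came out 0.2 kcal/mol too large, which counts as a hit. Between the two members, the barrier in electronic energy above the separated molecules at ωB97M-V/def2-TZVP//B3LYP-D3(BJ)/def2-SVP in the gas phase of the 3-furyl member lies 1.3 kcal/mol above that of the methoxycarbonyloxy member.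

The group stands on the carbon next to C7. The bond to look at next is C1-C7, with C3-C9 set beside it. C1-C7 at the transition state of the methoxycarbonyloxy member, 2.55 Å, is longer than C3-C9, 2.26 Å, and C3-C9 at the transition state of the 3-furyl member, 2.25 Å, is shorter than C1-C7, 2.57 Å. The bond orders are of Wiberg's kind, in the IAO basis, at B3LYP-D3(BJ)/def2-SVP. Setting the two saddle points side by side, the two members are about the same in the C1-C7 distance, the C3-C9 distance, the share of its change in bond order that C1-C7 has made and the share of its change in bond order that C3-C9 has made, all at the transition state. On the position along the path, the transition state is early in both members.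

At the far end of the step stand the ring products, and the reaction energy in electronic energy between the separate, relaxed molecules of the two sides at ωB97M-V/def2-TZVP//B3LYP-D3(BJ)/def2-SVP in the gas phase for the 3-furyl member, -73.4 kcal/mol, is higher than that for the methoxycarbonyloxy member, -74.7 kcal/mol. Taken at the level of the geometry optimisation, the barrier in electronic energy above the separated molecules at B3LYP-D3(BJ)/def2-SVP in the gas phase for the methoxycarbonyloxy member, -0.5 kcal/mol, is lower than that for the 3-furyl member, 0.6 kcal/mol.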